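`N#Cc1cccc(/[CH:8]=[CH:9]/[CH:6]=[CH:4]\[CH:3]=[CH2:7])c1`

The six reacting carbons form one open chain, and its two ends differ as drawn: C8 bears a phenyl ring and one hydrogen, whereas C7 is a methylene end with two hydrogens. The phenyl ring carries a cyano group meta to the chain, and neither atom of that group is a reacting atom. The inner chain atoms C3, C4, C6 and C9 each bear one hydrogen and no other substituent. The reaction as drawn is `N#Cc1cccc(/[CH:8]=[CH:9]/[CH:6]=[CH:4]\[CH:3]=[CH2:7])c1>>N#Cc1cccc([C@H:8]2[CH2:7][CH:3]=[CH:4][CH:6]=[CH:9]2)c1`. The step drawn here, read from left to right, is a 6 pi electrocyclic ring closure.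

The reactant `[CH2:7]=[CH:3]/[CH:4]=[CH:6]\[CH:9]=[CH:8]\c1cccc(C#N)c1` is a conjugated triene. Its three double bonds are C7-C3, C4-C6 and C9-C8, and the single bonds C3-C4 and C6-C9 link them. The double bond C4-C6 is drawn with the Z configuration, placing C3 and C9 on the same side. The double bond C9-C8 is drawn with the E configuration, placing C6 and the phenyl ring on opposite sides. The new single bond C7-C8 forms between the two chain ends, and no bond breaks. C7-C3, C4-C6 and C9-C8 each drop to a single bond. C3-C4 and C6-C9 each rise to a double bond. No hydrogen changes its carbon, so reactant and product are isomers. The product `N#Cc1cccc([C@@H:8]2[CH:9]=[CH:6][CH:4]=[CH:3][CH2:7]2)c1` contains a new six-membered carbon ring, a cyclohexadiene, with its double bonds at C3-C4 and C6-C9. In this ring, C7 is a methylene carbon, and C8 is a stereocentre bearing the cyanophenyl group and one hydrogen.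

Geometries from B3LYP-D3(BJ)/def2-SVP; on them electronic energies in the gas phase, barriers from the reactant at its lowest located minimum. This step's barrier is 27.9 kcal/mol at B3LYP-D3(BJ)/def2-SVP and 28.4 kcal/mol at B3LYP-D3(BJ)/def2-TZVP: it moves by +0.5 kcal/mol. The class's own record, 171 steps computed alike: a median move of +0.6 kcal/mol, eight of ten from +0.1 kcal/mol to +1.0 kcal/mol: this step lies inside that span. Add the class's median to a barrier at B3LYP-D3(BJ)/def2-SVP: in eight of ten or more of these steps the sum lay within 0.5 kcal/mol of the barrier at B3LYP-D3(BJ)/def2-TZVP; on a next step of the class allow for as much. Tried on this step: 28.5 kcal/mol expected, 28.4 kcal/mol found at B3LYP-D3(BJ)/def2-TZVP: off by 0.1 kcal/mol, inside the allowance.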